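Student: How high is the barrier for this azide and this alkyne, and how far does the number depend on the level of theory?

Tutor: Start with what the drawing gives you. The step as drawn is `CS(=O)(=O)[N:5]=[N+:9]=[N-:3].COC(=O)OC[C:1]#[CH:6]>>COC(=O)OC[c:1]1[n:5](S(C)(=O)=O)[n:9][n:3][cH:6]1`. In the azide, N5 carries the methanesulfonyl group, N9 is the central nitrogen with the formal positive charge, and N3 is the terminal nitrogen with the formal negative charge. In the alkyne, C6 is the terminal carbon and carries a hydrogen, while C1 carries the methylene group, which is bonded to the methyl carbonate group. The step drawn here, read from left to right, is a 1,3-dipolar cycloaddition of an azide to an alkyne. Two bonds form, N5-C1 and N3-C6. The product as drawn is a five-membered ring in which the methanesulfonyl group on N5 stands next to the methylene group on C1.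

Now to your question. The saddle point of this step and the minima on both sides were optimised at B3LYP-D3(BJ)/def2-SVP, and the other two levels, M06-2X/6-31G(d) and ωB97X-D/def2-SVP, are single points on those geometries. What does going from the geometry's own level to each of the others do to the barrier? And how high is the barrier at each level? Energies are given in electronic energy at B3LYP-D3(BJ)/def2-SVP in the gas phase and a barrier is counted from the separated molecules, unless something else is named.

Take the shifts one at a time. Set against B3LYP-D3(BJ)/def2-SVP, M06-2X/6-31G(d)//B3LYP-D3(BJ)/def2-SVP raises the barrier, counted from the separated molecules, by 6.0 kcal/mol; both barriers are in electronic energy in the gas phase. Turning to the other single point, set against B3LYP-D3(BJ)/def2-SVP, ωB97X-D/def2-SVP//B3LYP-D3(BJ)/def2-SVP raises the barrier, counted from the separated molecules, by 5.1 kcal/mol; both barriers are in electronic energy in the gas phase.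

As for the height of the barrier itself, the barrier in electronic energy above the separated molecules in the gas phase, always with the saddle point and the minima on both sides as optimised at B3LYP-D3(BJ)/def2-SVP, comes to 7.8 kcal/mol at B3LYP-D3(BJ)/def2-SVP, 13.8 kcal/mol at M06-2X/6-31G(d) and 12.9 kcal/mol at ωB97X-D/def2-SVP.

Now the reaction energies, which compare the two ends of the step. Between the azide and alkyne on one side and the ring on the other, the calculation finds a reaction energy of -73.0 kcal/mol between the separate, relaxed molecules of the two sides, in electronic energy at B3LYP-D3(BJ)/def2-SVP in the gas phase. The two single-point levels give a reaction energy of -75.1 kcal/mol between the separate, relaxed molecules of the two sides, in electronic energy at M06-2X/6-31G(d)//B3LYP-D3(BJ)/def2-SVP in the gas phase and a reaction energy of -78.4 kcal/mol between the separate, relaxed molecules of the two sides, in electronic energy at ωB97X-D/def2-SVP//B3LYP-D3(BJ)/def2-SVP in the gas phase. Outside that comparison, ωB97M-V/def2-TZVP, which benchmarks usually find more accurate, gives this step a barrier of 16.3 kcal/mol and a reaction energy of -68.7 kcal/mol on the same geometries.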